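`FC(F)(F)c1ccc[n:6][c:8]1[N:5]=[N+:7]=[N-:9]>>FC(F)(F)c1ccc[n:6]2[n:9][n:7][n:5][c:8]12`

`C[Si](C)(C)Cc1ccc[n:6][c:8]1[N:5]=[N+:7]=[N-:9]>>C[Si](C)(C)Cc1ccc[n:6]2[c:8]1[n:5][n:7][n:9]2`

The pair shown is made of two reactions of a single class: each time, from left to right as drawn, an azide-tetrazole ring closure.

The trifluoromethyl member and the (trimethylsilyl)methyl member share one working end: a pyridine ring with its nitrogen N6 and, on the neighbouring ring carbon C8, an azide chain of three nitrogens, N5, N7 and N9, attached through N5. On the left-hand side of each reaction stands that one molecule, with no partner. On the right-hand side stands one molecule again, made of the same atoms. Reading the two drawings against each other, I look for the new connection, and it is N6-N9: the end nitrogen of the chain is bonded to the ring nitrogen. No drawn connection is gone. The open chain has become a closed ring. That new ring has five members, four nitrogens and one carbon, and it shares an edge with the six-membered ring. Between the members, one group is changed: a trifluoromethyl group in one, a (trimethylsilyl)methyl group in the other. It stands on the other ring neighbour of C8, an unlabelled carbon, and on no atom of the new ring. That carbon is next to C8 on both sides of each reaction.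

At neither level is a structure relaxed again: reactants and products stand as optimised at B3LYP-D3(BJ)/def2-SVP; one definition serves both members: right-hand side less left-hand side, taken between the reactant and the product, each at its lowest located minimum; what is compared throughout is the electronic reaction energy in the gas phase; a difference of 1.0 kcal/mol or less is too close to call; above that, the lower reaction energy is the more negative or less positive one.

Taken at B3LYP/def2-SVP, the reaction energy is 2.9 kcal/mol in the trifluoromethyl member's case and -0.5 kcal/mol in the (trimethylsilyl)methyl member's: the (trimethylsilyl)methyl member is lower in reaction energy by 3.4 kcal/mol.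

The trifluoromethyl member has a reaction energy of 2.4 kcal/mol at B3LYP-D3(BJ)/def2-SVP, the (trimethylsilyl)methyl member one of -0.9 kcal/mol; the two differ by 3.3 kcal/mol, with the (trimethylsilyl)methyl member the lower.

Run the (trimethylsilyl)methyl member's reaction forwards and the trifluoromethyl member's backwards, on paper: the energy of that exchange is the (trimethylsilyl)methyl member's reaction energy less the trifluoromethyl member's.

From B3LYP/def2-SVP to B3LYP-D3(BJ)/def2-SVP, -0.5 kcal/mol is the shift of the trifluoromethyl member's reaction energy and -0.4 kcal/mol that of the (trimethylsilyl)methyl member's; the difference was -3.4 kcal/mol and becomes -3.3 kcal/mol: a change of 0.1 kcal/mol.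

For 447 counted pairs from 391 reactions of the class, a pair's difference changes by a median of 0.1 kcal/mol, against 0.7 kcal/mol for a reaction energy alone, both as sizes; in eight pairs out of ten the change is 0.1 kcal/mol or less; a lower member can be named at B3LYP/def2-SVP in 166 pairs: at B3LYP-D3(BJ)/def2-SVP the same member is lower in 159, the other in none, and the call is too close in 7; the pairs counted for the class include this pair.

For one more pair from the class, the difference at B3LYP/def2-SVP is kept as the estimate at B3LYP-D3(BJ)/def2-SVP, with 0.1 kcal/mol either way covering eight cases out of ten; the lower member stays the lower in 159 of 166 pairs that can be ranked; a difference changes by 0.1 kcal/mol in the median, a reaction energy on its own shifts by 0.7 kcal/mol: at least twice as much; the accuracy of either level is not what these counts test.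

This pair's own difference changes by 0.1 kcal/mol between the two settings, within the rule's 0.1 kcal/mol; the (trimethylsilyl)methyl member stays the lower member, at B3LYP/def2-SVP and at B3LYP-D3(BJ)/def2-SVP.

How often such an estimate holds was counted on some computed cases of the class; for further cases it may hold less often.

On the same geometries the more reliable ωB97M-V/def2-TZVP gives reaction energies of -3.3 kcal/mol for the trifluoromethyl member and -6.6 kcal/mol for the (trimethylsilyl)methyl member. In electronic energy the step for the trifluoromethyl member is therefore downhill, not uphill.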